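Bonds to make and break in `CC(=O)O/[CH:1]=[CH:8]/COC/[CH:2]=[CH:3]/[CH:9]=[CH2:5]>>CC(=O)O[C@H:1]1[CH2:5][CH:9]=[CH:3][C@H:2]2COC[C@@H:8]21`: C5-C1 and C2-C8 have to form, and no bond breaks outright. The step drawn here, read from left to right, is an intramolecular Diels-Alder reaction.

Reactant `[CH2:5]=[CH:9]/[CH:3]=[CH:2]/COC/[CH:8]=[CH:1]/OC(C)=O` is one open chain, and it holds both diene and dienophile. At one end stands the terminal methylene C5, double-bonded to C9; C9 is singly bonded to C3, and C3 is double-bonded to C2. These four carbons, C2, C3, C9 and C5, make up the diene. C5 carries two hydrogens and no substituent, while C9 and C3 carry one hydrogen each. C2 carries one hydrogen and the tether. That tether is three atoms long: a methylene on C2, an ether oxygen, a methylene on C8. The dienophile is the C1-C8 double bond. C8 carries one hydrogen and the other end of the tether; C1 carries one hydrogen and the acetoxy group, attached through its single-bonded oxygen. The double bonds C1-C8 and C2-C3 are both drawn E.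

Going across, C5-C9, C3-C2 and C1-C8 each drop to a single bond, and C9-C3 rises to a double bond. Product `CC(=O)O[C@H:1]1[CH2:5][CH:9]=[CH:3][C@H:2]2COC[C@H:8]12` has two new rings sharing the C2-C8 bond: a six-membered all-carbon ring through C1, C5, C9, C3, C2 and C8, and a five-membered ring of C2, C8, the two tether methylenes and the ether oxygen. C1 now bears the acetoxy group and the new bond to C5, and C1, C2 and C8 are drawn as stereocentres.

Geometries from B3LYP-D3(BJ)/def2-SVP; on them electronic energies in the gas phase, barriers from the reactant at its lowest located minimum. This step's barrier reads 25.1 kcal/mol at B3LYP-D3(BJ)/def2-SVP and 27.4 kcal/mol at B3LYP-D3(BJ)/def2-TZVP, a move by +2.3 kcal/mol. Of its class 329 steps are computed alike: for them that move has a median of +2.9 kcal/mol, and eight of ten lie between +1.6 kcal/mol and +4.2 kcal/mol: this step lies inside that span. For a next step of this class computed alike: add the class's median to the barrier at B3LYP-D3(BJ)/def2-SVP and allow for 1.3 kcal/mol: so near the sum came to the barrier at B3LYP-D3(BJ)/def2-TZVP in eight of ten or more of these steps. Tried on this step: 28.0 kcal/mol expected, 27.4 kcal/mol found at B3LYP-D3(BJ)/def2-TZVP: off by 0.6 kcal/mol, inside the allowance.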